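The bonds to be made and broken stand in the reaction as drawn, `COC(=O)c1ccc([C:2]2([C:8](=[O:5])[N-:7][Cl:1])CC2)cc1>>COC(=O)c1ccc([C:2]2([N:7]=[C:8]=[O:5])CC2)cc1.[Cl-:1]`: C2-N7 forms, C2-C8 breaks and N7-Cl1 breaks. C2 is a member of a three-membered ring and carries the benzene ring with the ester group; in the reactant it also carries the carbonyl carbon C8. N7 bears the negative charge and the chlorine. On the right the charge sits on the chloride ion, N7 is bound to C2, and C8-N7 rises to a double bond. As drawn, from left to right, this step is a Hofmann rearrangement of an N-haloamide anion to an isocyanate and a halide ion.

How high is the saddle point between these two ends? Does that height stay one figure from one kind of energy to the next? And from where is it counted? What follows is electronic energy at ωB97M-V/def2-TZVP on geometries from B3LYP-D3(BJ)/ma-def2-SVP (with p functions on hydrogen) in a conductor-like polarizable continuum model of water, with each barrier counted from the reactant at its lowest located minimum, wherever nothing else is named; the geometries were optimised in that medium too. The step faces a 20.9 kcal/mol barrier in electronic energy above the reactant at its lowest located minimum at ωB97M-V/def2-TZVP//B3LYP-D3(BJ)/ma-def2-SVP (with p functions on hydrogen) in a conductor-like polarizable continuum model of water.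

Now the kinds of energy, one at a time. Zero-point energy is the first term to bring in, and with it the step faces a 19.3 kcal/mol barrier in electronic energy with zero-point energy above the reactant at its lowest located minimum at ωB97M-V/def2-TZVP//B3LYP-D3(BJ)/ma-def2-SVP (with p functions on hydrogen) in a conductor-like polarizable continuum model of water. The enthalpy of activation is the enthalpy of the saddle point minus the enthalpy of the reactant, each built from electronic energy, zero-point energy and the thermal energy of the molecule. The step then has a 19.5 kcal/mol barrier in enthalpy above the reactant at its lowest located minimum at ωB97M-V/def2-TZVP//B3LYP-D3(BJ)/ma-def2-SVP (with p functions on hydrogen) in a conductor-like polarizable continuum model of water.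

Free energy comes next, at first with every mode harmonic. The calculation arrives at a 19.3 kcal/mol barrier in free energy (harmonic, 1 atm) above the reactant at its lowest located minimum at ωB97M-V/def2-TZVP//B3LYP-D3(BJ)/ma-def2-SVP (with p functions on hydrogen) in a conductor-like polarizable continuum model of water. As a shift, going from electronic energy to free energy (harmonic, 1 atm) at B3LYP-D3(BJ)/ma-def2-SVP (with p functions on hydrogen) in a conductor-like polarizable continuum model of water lowers the barrier, counted from the reactant at its lowest located minimum, by 1.6 kcal/mol. The low modes can also be treated apart from the other vibrations, and that treatment brings a 19.1 kcal/mol barrier in free energy (low modes after Grimme, 1 atm) above the reactant at its lowest located minimum at ωB97M-V/def2-TZVP//B3LYP-D3(BJ)/ma-def2-SVP (with p functions on hydrogen) in a conductor-like polarizable continuum model of water.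

Last among the kinds comes the standard state. On its other setting the harmonic treatment has a 19.3 kcal/mol barrier in free energy (harmonic, 1 M) above the reactant at its lowest located minimum at ωB97M-V/def2-TZVP//B3LYP-D3(BJ)/ma-def2-SVP (with p functions on hydrogen) in a conductor-like polarizable continuum model of water. The treatment of low modes there has a 19.1 kcal/mol barrier in free energy (low modes after Grimme, 1 M) above the reactant at its lowest located minimum at ωB97M-V/def2-TZVP//B3LYP-D3(BJ)/ma-def2-SVP (with p functions on hydrogen) in a conductor-like polarizable continuum model of water.

From where does the count start? The left side of the reaction holds one species, so no complex of two partners enters. The path has a minimum of its own at its reactant end, and that is a starting point as well. Counted from there, the step has a 20.9 kcal/mol barrier in electronic energy above the minimum at the reactant end of the path at ωB97M-V/def2-TZVP//B3LYP-D3(BJ)/ma-def2-SVP (with p functions on hydrogen) in a conductor-like polarizable continuum model of water.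

Where does the step lead? It ends at the isocyanate on the three-membered ring and a free chloride ion. The path shows a reaction energy of -44.3 kcal/mol in electronic energy between the minima at the two ends of the path at B3LYP-D3(BJ)/ma-def2-SVP (with p functions on hydrogen) in a conductor-like polarizable continuum model of water. The step has a reaction energy of -36.6 kcal/mol in electronic energy between the minima at the two ends of the path at ωB97M-V/def2-TZVP//B3LYP-D3(BJ)/ma-def2-SVP (with p functions on hydrogen) in a conductor-like polarizable continuum model of water.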